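`C[C:6](=[O:7])/[CH:9]=[CH:1]/Cl.c1coc([CH:3]=[CH2:8])c1`

The ring in which the bonds change has six atoms, O7, C6, C9, C1, C3 and C8, and the reaction as drawn shows where they come from: `C[C:6](=[O:7])/[CH:9]=[CH:1]/Cl.c1coc([CH:3]=[CH2:8])c1>>C[C:6]1=[CH:9][C@@H:1](Cl)[C@H:3](c2ccco2)[CH2:8][O:7]1`. As drawn, from left to right, this step is a hetero-Diels-Alder reaction of a heterodiene with an alkene. In `C[C:6](=[O:7])/[CH:9]=[CH:1]/Cl` the chain O7, C6, C9, C1 runs from the carbonyl oxygen to the carbon that bears the chlorine, and C6 also bears the methyl group. In `[CH2:8]=[CH:3]c1ccco1` the furan ring stands on C3, and C8 is the methylene end. Two bonds form, C1-C3 and O7-C8. C6-O7 drops to a single bond, C1-C9 drops to a single bond, C3-C8 drops to a single bond, and C9-C6 rises to a double bond. The transition state of this path is exo.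

How high does the saddle point stand? From which starting point is that height counted, and what becomes of the number when the energy of the same structures is taken at other levels? The level is ωB97M-V/def2-TZVP//B3LYP-D3(BJ)/def2-SVP in the gas phase, the energies are given in electronic energy and a barrier is counted from the separated molecules, unless something else is named. On this convention the step has a barrier of 28.1 kcal/mol at ωB97M-V/def2-TZVP//B3LYP-D3(BJ)/def2-SVP in the gas phase, in electronic energy, above the separated molecules.

The separated molecules are one possible zero. The same saddle point carries a barrier of 34.8 kcal/mol at ωB97M-V/def2-TZVP//B3LYP-D3(BJ)/def2-SVP in the gas phase, in electronic energy, above the complex of the two partners. The two zeros can also be compared at the level on which the structures were optimised. There, counted from the complex of the two partners the barrier in electronic energy at B3LYP-D3(BJ)/def2-SVP in the gas phase is 8.8 kcal/mol higher than counted from the separated molecules. One caution: in a basis of this size each partner borrows the other's basis functions once the two are close, which lowers the complex and the transition state by a few kcal/mol against the separated molecules (basis-set superposition).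

The next thing to vary is the level, with every structure kept in place. Across the levels, with the saddle point and the minima on both sides kept as optimised at B3LYP-D3(BJ)/def2-SVP, the barrier in electronic energy above the separated molecules in the gas phase comes to 20.9 kcal/mol at B3LYP-D3(BJ)/def2-SVP, 20.5 kcal/mol at B3LYP-D3(BJ)/6-31G(d), 23.9 kcal/mol at M06-2X/6-31G(d), 26.1 kcal/mol at ωB97X-D/def2-SVP and 28.1 kcal/mol at ωB97M-V/def2-TZVP. Each of these values can then be set against the value of the level that gave the geometry. For the first comparison, in electronic energy in the gas phase, the change from B3LYP-D3(BJ)/def2-SVP to B3LYP-D3(BJ)/6-31G(d)//B3LYP-D3(BJ)/def2-SVP moves the barrier, counted from the separated molecules, by 0.4 kcal/mol: the two values count as about the same. For the second, in electronic energy in the gas phase, the change from B3LYP-D3(BJ)/def2-SVP to M06-2X/6-31G(d)//B3LYP-D3(BJ)/def2-SVP raises the barrier, counted from the separated molecules, by 3.0 kcal/mol. For the third, in electronic energy in the gas phase, the change from B3LYP-D3(BJ)/def2-SVP to ωB97X-D/def2-SVP//B3LYP-D3(BJ)/def2-SVP raises the barrier, counted from the separated molecules, by 5.2 kcal/mol.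

Where does the step lead? In `C[C:6]1=[CH:9][C@@H:1](Cl)[C@H:3](c2ccco2)[CH2:8][O:7]1` the ring is closed, C1 bears the chlorine, C3 bears the furan ring, and O7 is joined to C8. The step has a reaction energy of -22.1 kcal/mol at ωB97M-V/def2-TZVP//B3LYP-D3(BJ)/def2-SVP in the gas phase, in electronic energy, between the minima at the two ends of the path. The same step has a reaction energy of -18.4 kcal/mol at B3LYP-D3(BJ)/def2-SVP in the gas phase, in electronic energy, between the minima at the two ends of the path.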